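In `CC[N+:4](=[CH2:7])[O-:1].CCC(=O)/[CH:8]=[CH:3]\C>>CCC(=O)[C@@H:8]1[O:1][N:4](CC)[CH2:7][C@@H:3]1C`, two bonds have to be made, C7-C3 and O1-C8. C7-N4 drops to a single bond, and C3-C8 drops to a single bond. A ring of five atoms closes through O1, N4, C7, C3 and C8, and the formal charges on N4 and O1 are gone in the product. As drawn, from left to right, this step is a 1,3-dipolar cycloaddition of a nitrone to an alkene. The saddle point in question is the exo one, s-cis at the carbonyl group on C8.

Before any number, a sceptic has to ask what "the barrier" of this one saddle point refers to. Which kind of energy is being quoted? Which level of theory stands behind it? And how far does the number move when either choice is changed?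

A start needs a convention, stated outright: energies are given in electronic energy at ωB97M-V/def2-TZVP//B3LYP-D3(BJ)/def2-SVP in the gas phase and a barrier is counted from the separated molecules, unless something else is named. On that footing the step has a 9.6 kcal/mol barrier above the separated molecules, in electronic energy at ωB97M-V/def2-TZVP//B3LYP-D3(BJ)/def2-SVP in the gas phase.

What does the count say once the molecules vibrate? Zero-point energy is the vibrational energy that a molecule retains even at absolute zero. With that term counted, the calculation arrives at an 11.2 kcal/mol barrier above the separated molecules, in electronic energy with zero-point energy at ωB97M-V/def2-TZVP//B3LYP-D3(BJ)/def2-SVP in the gas phase.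

What does enthalpy make of the same saddle point? The step then shows a 10.6 kcal/mol barrier above the separated molecules, in enthalpy at ωB97M-V/def2-TZVP//B3LYP-D3(BJ)/def2-SVP in the gas phase.

Free energy is the next kind to check, and two further choices have to be named with it, the treatment of low modes and the standard state. The harmonic treatment gives a 24.3 kcal/mol barrier above the separated molecules, in free energy (harmonic, 1 atm) at ωB97M-V/def2-TZVP//B3LYP-D3(BJ)/def2-SVP in the gas phase. The treatment of low modes after Grimme leaves a 24.8 kcal/mol barrier above the separated molecules, in free energy (low modes after Grimme, 1 atm) at ωB97M-V/def2-TZVP//B3LYP-D3(BJ)/def2-SVP in the gas phase.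

What happens at the other standard state? The harmonic count there has a 22.4 kcal/mol barrier above the separated molecules, in free energy (harmonic, 1 M) at ωB97M-V/def2-TZVP//B3LYP-D3(BJ)/def2-SVP in the gas phase. The low-mode count has a 22.9 kcal/mol barrier above the separated molecules, in free energy (low modes after Grimme, 1 M) at ωB97M-V/def2-TZVP//B3LYP-D3(BJ)/def2-SVP in the gas phase.

That leaves the level of theory. Keep the geometries and exchange the method for the energy: what then? The barrier in electronic energy above the separated molecules in the gas phase, always with the saddle point and the minima on both sides as optimised at B3LYP-D3(BJ)/def2-SVP, comes to 3.7 kcal/mol at B3LYP-D3(BJ)/def2-SVP, 9.2 kcal/mol at B3LYP-D3(BJ)/def2-TZVP, 9.1 kcal/mol at ωB97X-D/6-311+G(d,p) and 9.6 kcal/mol at ωB97M-V/def2-TZVP.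

How large is each shift against the level of the geometry itself? From B3LYP-D3(BJ)/def2-SVP to B3LYP-D3(BJ)/def2-TZVP//B3LYP-D3(BJ)/def2-SVP the barrier, counted from the separated molecules, rises by 5.5 kcal/mol; both barriers are in electronic energy in the gas phase. Next, from B3LYP-D3(BJ)/def2-SVP to ωB97X-D/6-311+G(d,p)//B3LYP-D3(BJ)/def2-SVP the barrier, counted from the separated molecules, rises by 5.4 kcal/mol; both barriers are in electronic energy in the gas phase.

And where does the step lead? The path has a reaction energy of -14.9 kcal/mol between the minima at the two ends of the path, in electronic energy at B3LYP-D3(BJ)/def2-SVP in the gas phase. The path also has a reaction energy of -21.6 kcal/mol between the minima at the two ends of the path, in electronic energy at ωB97M-V/def2-TZVP//B3LYP-D3(BJ)/def2-SVP in the gas phase.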